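The forecaster had the drawn structures, the bonds that change, the level and the medium, and it had no number from the calculation. The step as drawn: `COC(=O)[C:6](=[CH2:9])[CH2:8][Se@:5](C)=[O:3]>>COC(=O)[C:6]([CH2:9][O:3][Se:5]C)=[CH2:8]`. The step drawn here, read from left to right, is a [2,3]-sigmatropic rearrangement of an allylic sulfoxide or selenoxide (the Mislow-Evans type).

Look at the starting material, `[CH2:9]=[C:6]([CH2:8][Se@:5](C)=[O:3])C(=O)OC`. Selenium carries a methyl group and a doubly bonded oxygen, and it hangs on the methylene carbon C8. C8 is joined to C6, which also holds the methyl ester group and the terminal alkene carbon C9. In the product, `[CH2:8]=[C:6]([CH2:9][O:3][Se:5]C)C(=O)OC`, the oxygen O3 sits on C9 and selenium stays on that oxygen with its methyl group. C9-O3 forms and C8-Se5 breaks. C6-C8 rises to a double bond, C9-C6 drops to a single bond, and Se5-O3 drops to a single bond. The reacting atoms form a ring of five atoms at the transition state: Se5, O3, C9, C6 and C8.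

From this drawing alone the forecaster reasoned that the carbon-selenium bond should be long and weak. It reasoned that the oxygen on selenium should be strongly nucleophilic. The forecaster argued that the product should be considerably more stable than the reactant, so the step should run downhill. A downhill step of this sort should pass through a transition state that looks like the reactant. The ester group on C6, which in fact makes C9 more electrophilic, was mistakenly thought to make C9 somewhat less willing to accept the oxygen, which on that premise should raise the barrier a little. The forecaster expected the transition state to be early. It pictured the carbon-selenium bond only moderately stretched there, and it pictured the carbon-oxygen bond still far from its final length. The forecaster guessed a figure for the barrier and a length for each of the two bonds.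

For the link that goes, the optimised structures have C8-Se5 measuring 2.03 Å at the reactant end of the path and C8-Se5 measuring 2.34 Å at the transition state. The forecast of 2.30 Å for C8-Se5 is 0.04 Å shorter than the calculated value and counts as a hit. The link that comes in on the other side of the ring shows C9-O3 measuring 1.43 Å at the product end of the path and C9-O3 measuring 1.99 Å at the transition state. The forecast of 2.10 Å for C9-O3 is 0.11 Å longer than the calculated value and counts as a hit.

How far have the bonds come at that point on the path? For this question, the charges are IAO charges and the bond orders are of Wiberg's kind, in the IAO basis, at B3LYP-D3(BJ)/def2-SVP. The saddle point carries a bond order of 0.41 for C9-O3 at the transition state and a bond order of 0.54 for C8-Se5. Around the ring the calculation also has a bond order of 1.30 for C6-C8, a bond order of 1.42 for C9-C6 and a bond order of 1.13 for Se5-O3. The selenium centre has a charge of 1.08 e on Se5 at the reactant end of the path and a charge of 0.80 e on Se5 at the transition state. The oxygen has a charge of -0.86 e on O3 at the reactant end of the path and a charge of -0.71 e on O3 at the transition state. C9-O3 has covered 40% of the way to its product bond order, and C8-Se5 has covered 32% of the way to its product bond order. On average the two forming and breaking bonds stand at 36% of their change in bond order. Along the path the bonds change in one stage. As to where the saddle point stands between the two ends, the blind forecast that the transition state would be early holds: the transition state is early.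

That leaves the energy of the step. Unless something else is named, an energy here is a free energy (harmonic, 1 M) at ωB97M-V/def2-TZVP on geometries from B3LYP-D3(BJ)/def2-SVP in the gas phase and a barrier is counted from the minimum at the reactant end of the path. The overall balance of the step is a reaction energy that comes to -11.9 kcal/mol in free energy (harmonic, 1 M) between the minima at the two ends of the path at ωB97M-V/def2-TZVP//B3LYP-D3(BJ)/def2-SVP in the gas phase. A surrounding medium is the next question. The barrier, counted from the reactant at its lowest located minimum, rises by 1.6 kcal/mol on the way from the gas phase into the SMD (solvation model based on density) continuum model of acetonitrile, at B3LYP-D3(BJ)/def2-SVP, in electronic energy. The barrier, counted from the reactant at its lowest located minimum, moves by 0.7 kcal/mol on the way from the gas phase into the SMD (solvation model based on density) continuum model of toluene, at B3LYP-D3(BJ)/def2-SVP, in electronic energy: the two values count as about the same. The last question is how high the climb is, and how much that depends on the method. One set of structures, the saddle point and the minima on both sides as optimised at B3LYP-D3(BJ)/def2-SVP, gives a barrier in free energy (harmonic, 1 M) above the minimum at the reactant end of the path in the gas phase of 8.0 kcal/mol at B3LYP-D3(BJ)/def2-SVP, 7.5 kcal/mol at B3LYP-D3(BJ)/6-31G(d), 10.9 kcal/mol at M06-2X/6-31G(d), 11.8 kcal/mol at PBE0-D3(BJ)/def2-TZVP and 14.2 kcal/mol at ωB97M-V/def2-TZVP. The blind forecast of 17.0 kcal/mol for the barrier in free energy (harmonic, 1 M) above the minimum at the reactant end of the path at ωB97M-V/def2-TZVP//B3LYP-D3(BJ)/def2-SVP in the gas phase lies 2.8 kcal/mol over the calculated value.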